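On seeing `C/[CH:5]=[CH:9]\CC#N.N#Cc1cccc([C:10](=[O:7])[O:3][OH:4])c1>>C[C@H:5]1[C@@H:9](CC#N)[O:4]1.N#Cc1cccc([C:10]([OH:7])=[O:3])c1`, the forecaster reasoned that the cyano group near the alkene would withdraw electron density inductively and leave the double bond less nucleophilic. The step drawn here, read from left to right, is an epoxidation of an alkene by a peracid (the Prilezhaev reaction). Partner A is `C/[CH:5]=[CH:9]\CC#N`, which bears C5 and C9, and partner B is `N#Cc1cccc([C:10](=[O:7])[O:3][OH:4])c1`, which bears H4, O3, O4, O7 and C10. In partner A, C5 bears a methyl group and C9 bears a cyanomethyl group. Partner B has a cyano group on its ring, and its reacting chain runs from O7 through C10, O3 and O4 to H4. As drawn, C5-O4 and C9-O4 form, O4-O3 and O4-H4 break, and H4-O7 forms. C5-C9 drops to a single bond, O3-C10 rises to a double bond and C10-O7 drops to a single bond. C5, C9 and O4 end up in a three-membered ring.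

The forecaster reasoned that the weaker alkene would raise the barrier. It argued that the cyano group on the ring of partner B would make the peroxide oxygen more electrophilic and the leaving group better. The forecaster judged that these two effects would partly cancel in its estimate of the barrier. It reasoned that positive charge would develop mainly on C5 next to the methyl group and remote from the cyano group. The forecaster inferred that C5-O4 would be the longer of the two forming carbon-oxygen bonds. It expected O4-O3 to be only partly broken at the transition state. The forecaster concluded that long new bonds and a partly stretched peroxide bond would place the transition state early on the path.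

How do the frontier orbitals of the two partners line up? The calculation has the HOMO of partner A at -7.4 eV at B3LYP-D3(BJ)/def2-SVP facing the LUMO of partner B at -2.5 eV at B3LYP-D3(BJ)/def2-SVP. The gap from the HOMO of partner B to the LUMO of partner A at B3LYP-D3(BJ)/def2-SVP, 7.7 eV, is larger than the gap from the HOMO of partner A to the LUMO of partner B at B3LYP-D3(BJ)/def2-SVP, 4.9 eV.

What does the saddle point look like? It has a single imaginary frequency of 419i cm-1, and the path runs in one stage. Among the forming bonds, the optimised structure has a C5-O4 distance of 2.15 Å at the transition state. The forecast of 2.08 Å for C5-O4 proved 0.07 Å too short, which counts as a hit. C9-O4 at the transition state, 2.04 Å, is shorter than C5-O4, 2.15 Å. The peroxide link goes from an O4-O3 distance of 1.42 Å at the reactant end of the path to an O4-O3 distance of 1.82 Å at the transition state. The forecast of 1.87 Å for O4-O3 proved 0.05 Å too long, which counts as a hit. At the migrating proton, O4-H4 at the transition state, 1.01 Å, is shorter than H4-O7, 1.63 Å, and along the path H4-O7 and O4-H4 change together.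

How far has each bond come at this point? The bond orders are of Wiberg's kind, in the IAO basis and the charges are IAO charges, at B3LYP-D3(BJ)/def2-SVP. The two new carbon-oxygen links stand at a bond order of 0.26 for C5-O4 at the transition state and a bond order of 0.31 for C9-O4. On the peracid side, the bond order of O4-H4 at the transition state, 0.71, is larger than that of O4-O3, 0.53. C5-O4 has made 29% of its change in bond order at the transition state, and C9-O4 has made 34% of its change in bond order. For the peroxide link, O4-O3 has made 46% of its change in bond order. The two links to the proton come next: O4-H4 has made 11% of its change in bond order, and H4-O7 has made 15% of its change in bond order. On average the several forming and breaking bonds stand at 27% of their change in bond order. The blind forecast that the transition state would be early holds: the transition state is early.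

How much charge passes between the two molecules? In the calculation, partner A has given up 0.33 e of charge at the transition state, and partner B has taken up 0.33 e of charge at the transition state. The oxygen O3 goes from a charge of -0.15 e on O3 at the reactant end of the path to a charge of -0.34 e on O3 at the transition state.

The energies remain. Energies are given in electronic energy at M06-2X/def2-TZVP//B3LYP-D3(BJ)/def2-SVP in the gas phase and a barrier is counted from the separated molecules, unless something else is named. Across the whole step the calculation arrives at a reaction energy of -56.7 kcal/mol in electronic energy between the separate, relaxed molecules of the two sides at M06-2X/def2-TZVP//B3LYP-D3(BJ)/def2-SVP in the gas phase. The cost of reaching the saddle point divides over the two partners, and the electronic distortion energy of partner A at B3LYP-D3(BJ)/def2-SVP in the gas phase, 1.4 kcal/mol, is smaller than that of partner B, 25.8 kcal/mol. The 1.4 kcal/mol of electronic energy to distort partner A, the 25.8 kcal/mol of electronic energy to distort partner B and the electronic interaction energy of -17.7 kcal/mol between them add up to the barrier of 9.5 kcal/mol in electronic energy above the separated molecules at B3LYP-D3(BJ)/def2-SVP in the gas phase. How high is the climb itself? Across the functionals, with the saddle point and the minima on both sides kept as optimised at B3LYP-D3(BJ)/def2-SVP, the barrier in electronic energy above the separated molecules in the gas phase comes to 9.5 kcal/mol at B3LYP-D3(BJ)/def2-SVP, 13.0 kcal/mol at PBE0-D3(BJ)/def2-SVP, 20.3 kcal/mol at ωB97M-V/def2-TZVP, 17.6 kcal/mol at ωB97X-D/6-311+G(d,p) and 24.7 kcal/mol at M06-2X/def2-TZVP. The blind forecast of 16.0 kcal/mol for the barrier in electronic energy above the separated molecules at M06-2X/def2-TZVP//B3LYP-D3(BJ)/def2-SVP in the gas phase proved 8.7 kcal/mol too low.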